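Question: which bonds does the step `CC(=O)c1ccc(-[c:2]2[n:6][s:7][c:8](=O)[o:4]2)cc1>>CC(=O)c1ccc([C:2]#[N+:6][S-:7])cc1.O=[C:8]=[O:4]` change at its labelled atoms, and what does the calculation give for it?

Answer: C2 carries a benzene ring whose para position bears an acetyl group, and its ring neighbours are N6 and O4. C8 is a carbonyl carbon: it carries an unlabelled oxygen atom outside the ring, and its ring neighbours are S7 and O4. As drawn, from left to right, this step is a loss of carbon dioxide from a 1,3,4-oxathiazol-2-one to a nitrile sulfide.

The left side is one neutral molecule, and its heterocycle is a five-membered ring of two carbons, one nitrogen, one sulfur and one oxygen. The right side is two molecules. C2-O4 breaks, and S7-C8 breaks. No new bond joins two atoms that stood apart in the reactant.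

One product is carbon dioxide. In it C8 has two neighbours, O4 and the unlabelled oxygen, and C8-O4 rises to a double bond. O4 has C8 as its one bonded partner.

The other product is the nitrile sulfide, an open chain of C2, N6 and S7 on the benzene ring. C2 has two neighbours in this molecule, a ring carbon and N6, and C2-N6 is drawn as a triple bond. N6 bears a formal positive charge. S7 stands at the end of the chain, has N6 as its one neighbour and bears a formal negative charge.

Only the level of the energy changes: the geometries are those of B3LYP-D3(BJ)/def2-SVP; all energies are electronic energies in the gas phase; by reaction energy is meant the difference between the separate, relaxed molecules of the two sides. From B3LYP/def2-SVP to B3LYP-D3(BJ)/def2-SVP this step's reaction energy goes from 9.5 kcal/mol to 14.3 kcal/mol, a shift of +4.8 kcal/mol. Among the 261 steps counted for this class, the median shift is +4.8 kcal/mol and eight of ten fall between +4.5 kcal/mol and +5.3 kcal/mol; this step, one of those counted, lies inside that span. For a further step in this class, add 4.8 kcal/mol to its reaction energy at B3LYP/def2-SVP to estimate the one at B3LYP-D3(BJ)/def2-SVP, allowing 0.5 kcal/mol, as far as that span reaches from the median; what the margin covers is the shift's spread among the counted steps, not the error of either level. On this step 9.5 kcal/mol plus 4.8 kcal/mol gives 14.3 kcal/mol, which is the value computed at B3LYP-D3(BJ)/def2-SVP to the tenth.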